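`CC(C)C[C:8](/[CH:3]=[CH:7]\[CH:5]=[CH2:2])=[C:6]=O`

An isobutyl group sits on C8 in `CC(C)C[C:8](/[CH:3]=[CH:7]\[CH:5]=[CH2:2])=[C:6]=O>>CC(C)C[C:8]1=[CH:3][CH:7]=[CH:5][CH2:2][C:6]1=O`, and C8 also carries the ketene unit, with C6 bonded to it and the oxygen on C6.

The step drawn here, read from left to right, is a six-electron ring closure of a dienylketene to a cyclohexa-2,4-dienone.

What does the open chain hold between its two ends? C8 is doubly bonded to C6, and C6 is doubly bonded to oxygen. C6 bears no hydrogen, and neither does C8. From C8 a single bond reaches C3. C3 and C7 each bear one hydrogen and share a double bond, drawn cis, with C8 and C5 on the same side of it. C7-C5 is a single bond. C5 bears one hydrogen and is doubly bonded to C2, a methylene end with two hydrogens.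

Which bond is new? C6-C2 forms, joining the central carbon of the ketene unit to the methylene end of the diene. It is the one bond that forms, and no bond breaks.

What becomes of the five bonds that run from C6 to C2 along the chain? C6-C8 drops to a single bond. C8-C3 rises to a double bond. C3-C7 drops to a single bond. C7-C5 rises to a double bond. C5-C2 drops to a single bond.

Which groups stand outside these changes? The isobutyl group stays on C8, and the oxygen stays on C6, doubly bonded to it. The bonds to both are absent from the list of bonds that change.

What is new in the product? A six-membered carbon ring, closed by C6-C2. C6 is now a ketone carbon between two ring neighbours, and C2 is a ring methylene.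

In this class one molecule passes through the saddle point; level, geometries and harmonic frequencies: B3LYP-D3(BJ)/def2-SVP; an ideal gas, 298.15 K, 1 atm; barriers count from the reactant at its lowest located minimum. Added here are the changes in zero-point energy and thermal enthalpy and the entropy term, which is minus the temperature times the change in entropy. A correction of +1.4 kcal/mol leads from 10.4 kcal/mol in electronic energy to 11.8 kcal/mol in free energy. The entropy term alone comes to +2.4 kcal/mol: a single molecule keeps its translation and nearly all its rotation on the way to the saddle point. 66 reactions counted for the class: a median correction of +1.3 kcal/mol, four in five between +0.7 kcal/mol and +2.1 kcal/mol; here it lies inside that range. Adding 1.3 kcal/mol to the electronic barrier of each of these reactions gave the one in free energy to within 0.8 kcal/mol in at least four cases in five: the margin to keep. Here: 10.4 kcal/mol plus 1.3 kcal/mol makes 11.7 kcal/mol, against 11.8 kcal/mol computed: 0.1 kcal/mol apart, inside the margin.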